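`C[Si](C)(C)[CH2:3][c:8]1[n:9][o:7][c:4](=O)[o:5]1`

A methylene carbon, C3, sits on ring carbon C8 of the reactant and carries a trimethylsilyl group, and a carbonyl oxygen outside the ring sits on C4: `C[Si](C)(C)[CH2:3][c:8]1[n:9][o:7][c:4](=O)[o:5]1>>C[Si](C)(C)[CH2:3][N:9]=[C:8]=[O:5].O=[C:4]=[O:7]`. As drawn, from left to right, this step is a loss of carbon dioxide from a dioxazolone to an isocyanate (the Lossen type). The reactant, `C[Si](C)(C)[CH2:3][c:8]1[n:9][o:7][c:4](=O)[o:5]1`, is a single molecule with a five-membered ring, whose atoms run C8, N9, O7, C4, O5 and back to C8. C8 is bonded to C3, N9 and O5. C4 is bonded to three oxygens: O7, O5 and the carbonyl oxygen. N9 and O7 are direct neighbours in the ring, joined by a nitrogen-oxygen bond. On the product side stand two separate molecules. Trimethylsilylmethyl isocyanate, `C[Si](C)(C)[CH2:3][N:9]=[C:8]=[O:5]`, holds the open chain C3, N9, C8, O5, with C8 doubly bonded to N9 and to O5. Carbon dioxide, `O=[C:4]=[O:7]`, consists of C4, O7 and the carbonyl oxygen of the reactant. C3 passes from C8 to N9, and C3-N9 is the one new bond. Three bonds break: C3-C8, N9-O7 and C4-O5. C8-O5 rises to a double bond, and O7-C4 rises to a double bond. The energies are electronic, in the gas phase; by reaction energy is meant the difference between the separate, relaxed molecules of the two sides; the geometries come from B3LYP-D3(BJ)/def2-SVP and stay the same at both levels. This step's reaction energy is -37.9 kcal/mol at B3LYP/def2-SVP and -34.4 kcal/mol at B3LYP-D3(BJ)/def2-SVP; the shift is +3.5 kcal/mol. For this class (256 counted steps), the median shift is +3.5 kcal/mol and eight of ten fall between +3.2 kcal/mol and +4.2 kcal/mol; this step is among those counted and lies inside that span. For a further step in this class, add 3.5 kcal/mol to its reaction energy at B3LYP/def2-SVP to estimate the one at B3LYP-D3(BJ)/def2-SVP, allowing 0.7 kcal/mol (how far that span reaches from its median); it is the shift's spread that the margin measures: how near either level comes to the true value is another matter. On this step -37.9 kcal/mol plus 3.5 kcal/mol gives -34.4 kcal/mol, which is the value computed at B3LYP-D3(BJ)/def2-SVP to the tenth.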